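Two molecules meet here: `COC(=O)[C:3]1=[CH:5]C[CH:8]=[CH:9]1.C1COC([CH:7]=[O:1])O1>>COC(=O)[C:3]1=[CH:9][C@H:8]2C[C@@H:5]1[O:1][C@@H:7]2C1OCCO1`. In the ring of the ester, the ester group stands on C3. C3 is joined by a double bond to C5 and by a single bond to C9, C9 by a double bond to C8, and a methylene carbon links C5 and C8, so C5 and C8 are the two ends of the diene. In the aldehyde, C7 carries O1 by a double bond, one hydrogen, and a five-membered ring with two oxygens. The ester group therefore stands next to C5, and the ring with two oxygens stands directly on C7.

Which bonds must change? Comparing the two sides as drawn, two bonds form, C8-C7 and C5-O1. C3-C5, C8-C9 and C7-O1 each drop to a single bond, and C9-C3 rises to a double bond. As drawn, from left to right, this step is a hetero-Diels-Alder reaction of a diene with a heterodienophile.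

Where was the saddle point found? It and the minima on both sides were optimised at B3LYP-D3(BJ)/def2-SVP, and every other level here is a single point on those geometries. At the saddle point the reacting atoms form a ring of six atoms, and the shape is exo. Two questions stay open: how high is the barrier at each level, and how far does each level stand from the geometry's own?

Take the height of the barrier. The setting, unless another is named: electronic energy, B3LYP-D3(BJ)/def2-SVP, the gas phase, with a barrier measured from the separated molecules. The step then has a barrier of 9.9 kcal/mol above the separated molecules, in electronic energy at B3LYP-D3(BJ)/def2-SVP in the gas phase. One single point on these geometries gives a barrier of 18.1 kcal/mol above the separated molecules, in electronic energy at B3LYP/def2-SVP//B3LYP-D3(BJ)/def2-SVP in the gas phase. A second brings a barrier of 9.2 kcal/mol above the separated molecules, in electronic energy at B3LYP-D3(BJ)/6-31G(d)//B3LYP-D3(BJ)/def2-SVP in the gas phase. With another functional, the calculation yields a barrier of 7.0 kcal/mol above the separated molecules, in electronic energy at PBE0-D3(BJ)/def2-SVP//B3LYP-D3(BJ)/def2-SVP in the gas phase. Next comes a barrier of 11.2 kcal/mol above the separated molecules, in electronic energy at M06-2X/6-31G(d)//B3LYP-D3(BJ)/def2-SVP in the gas phase. The last single point brings a barrier of 17.2 kcal/mol above the separated molecules, in electronic energy at ωB97X-D/def2-TZVP//B3LYP-D3(BJ)/def2-SVP in the gas phase.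

Where does the product side lie at these levels? The geometry's own level has a reaction energy that comes to -16.4 kcal/mol between the separate, relaxed molecules of the two sides, in electronic energy at B3LYP-D3(BJ)/def2-SVP in the gas phase. The first single point gives a reaction energy that comes to -8.6 kcal/mol between the separate, relaxed molecules of the two sides, in electronic energy at B3LYP/def2-SVP//B3LYP-D3(BJ)/def2-SVP in the gas phase. The second brings a reaction energy that comes to -16.7 kcal/mol between the separate, relaxed molecules of the two sides, in electronic energy at B3LYP-D3(BJ)/6-31G(d)//B3LYP-D3(BJ)/def2-SVP in the gas phase. The third comes to a reaction energy that comes to -24.8 kcal/mol between the separate, relaxed molecules of the two sides, in electronic energy at PBE0-D3(BJ)/def2-SVP//B3LYP-D3(BJ)/def2-SVP in the gas phase. Next stands a reaction energy that comes to -22.6 kcal/mol between the separate, relaxed molecules of the two sides, in electronic energy at M06-2X/6-31G(d)//B3LYP-D3(BJ)/def2-SVP in the gas phase. The last is a reaction energy that comes to -14.4 kcal/mol between the separate, relaxed molecules of the two sides, in electronic energy at ωB97X-D/def2-TZVP//B3LYP-D3(BJ)/def2-SVP in the gas phase.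

How far does each barrier stand from that of the geometry's own level? The dispersion term comes up here as a separate item: at B3LYP-D3(BJ)/def2-SVP, in electronic energy, the D3(BJ) dispersion term lowers the barrier, counted from the separated molecules, by 8.2 kcal/mol. Then the single points, in the same order. In electronic energy in the gas phase, the change from B3LYP-D3(BJ)/def2-SVP to B3LYP-D3(BJ)/6-31G(d)//B3LYP-D3(BJ)/def2-SVP moves the barrier, counted from the separated molecules, by 0.7 kcal/mol: the two values count as about the same. For the next level, in electronic energy in the gas phase, the change from B3LYP-D3(BJ)/def2-SVP to PBE0-D3(BJ)/def2-SVP//B3LYP-D3(BJ)/def2-SVP lowers the barrier, counted from the separated molecules, by 2.9 kcal/mol. The one after that stands apart by its own amount: in electronic energy in the gas phase, the change from B3LYP-D3(BJ)/def2-SVP to M06-2X/6-31G(d)//B3LYP-D3(BJ)/def2-SVP raises the barrier, counted from the separated molecules, by 1.3 kcal/mol. Last of all, in electronic energy in the gas phase, the change from B3LYP-D3(BJ)/def2-SVP to ωB97X-D/def2-TZVP//B3LYP-D3(BJ)/def2-SVP raises the barrier, counted from the separated molecules, by 7.3 kcal/mol.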